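Groups on the reacting atoms, read straight off the drawing: `C/[C:3](=[N:4]\CC#N)[O:9][c:8]1ccccc1>>C[C:3]([N:4](CC#N)[c:8]1ccccc1)=[O:9]`. C3 carries a methyl group and stands between O9 and N4, singly bonded to the oxygen and doubly bonded to the nitrogen. N4 has a cyanomethyl group as its other substituent: a methylene carbon that carries the cyano group, one carbon away from the nitrogen. O9 has a phenyl ring on it, attached through the ring carbon C8, and that ring has no substituents. Reactant and product are neutral isomers: one molecule goes in, one comes out, and no atom leaves or joins. What happens is a move of the phenyl ring from oxygen to nitrogen. At the ring carbon, C8-O9 breaks and C8-N4 forms. In the chain, O9-C3 rises to a double bond and C3-N4 drops to a single bond. The product is an amide: N4 now bears the phenyl ring, and O9 is a carbonyl oxygen on C3.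

The numbers of 54 reactions of our own computing, each, as drawn, a Chapman rearrangement, stand together on a card (a summary in numbers, counted over reactions of one class) of this reaction's class; all of them start from an imidate with an aromatic ring on its oxygen and a carbon group on its nitrogen. A barrier counts from the minimum at the reactant end of the path; all energies are electronic, at ωB97M-V/def2-TZVP//B3LYP-D3(BJ)/def2-SVP in the gas phase. Half of the card's barriers lie under 44.4 kcal/mol, half over it; the middle eight tenths reach from 39.5 kcal/mol to 46.8 kcal/mol. For a member left out, the estimate by the others' median lies 2.8 kcal/mol from its calculated barrier on the mean; it comes within two kcal/mol for 39% of the members. For this reaction, left out of the count, the card says 44.4 kcal/mol. 44.3 kcal/mol is the barrier from this reaction's own calculation. This reaction's barrier falls inside the span of eight of ten of the card's barriers. At 0.1 kcal/mol too high, the estimate's miss is smaller than the card's mean error of 2.8 kcal/mol. At the saddle point, for C8-N4 eight of ten of the card's reactions have 1.80 Å to 1.93 Å, the card estimates 1.89 Å, and the calculation gives 1.87 Å; for C8-O9 eight of ten of the card's reactions have 1.68 Å to 1.82 Å, the card estimates 1.78 Å, and the calculation gives 1.76 Å.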